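`COC(=O)[CH:7]=[N+:4]=[N-:3].C/[N:1]=[CH:5]/CC(F)(F)F`

At the reactant end of the path, C7 and N4 belong to one molecule and C5 and N1 to another, and the two molecules share no bond. The reaction as drawn is `COC(=O)[CH:7]=[N+:4]=[N-:3].C/[N:1]=[CH:5]/CC(F)(F)F>>COC(=O)[C@H:7]1[N:4]=[N:3][N:1](C)[C@H:5]1CC(F)(F)F`.

The step drawn here, read from left to right, is a 1,3-dipolar cycloaddition of a diazo compound to an imine.

The diazo compound `COC(=O)[CH:7]=[N+:4]=[N-:3]` holds a chain of three atoms: C7 carries one hydrogen and the ester group and is doubly bonded to N4, and N4 is doubly bonded to N3. The formal positive charge sits on N4, the formal negative charge on N3. The imine `C/[N:1]=[CH:5]/CC(F)(F)F` has its double bond between C5 and N1; N1 bears a methyl group, and C5 bears one hydrogen and a methylene carbon that carries the trifluoromethyl group.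

The product `COC(=O)[C@H:7]1[N:4]=[N:3][N:1](C)[C@H:5]1CC(F)(F)F` shows what the step has to accomplish. C7 and C5 are joined there, and so are N3 and N1, so two bonds form, C7-C5 and N3-N1, and a five-membered ring closes. The ring runs C7, N4, N3, N1, C5 and back to C7. C7-N4 drops to a single bond, and so does C5-N1. N4-N3 is drawn double on both sides. In the ring, C7 keeps the ester group, C5 keeps the methylene carbon with the trifluoromethyl group, and N1 keeps the methyl group. The product carries formal charges on none of its atoms.

Throughout, unless something else is named, an energy here is an electronic energy at B3LYP-D3(BJ)/def2-SVP in the gas phase, and a barrier is counted from the complex of the two partners. Likewise, bond orders are Wiberg bond orders in the IAO basis.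

How far apart do C7 and C5, and N3 and N1, stand on the way up? 26% into the stretch of the path in which the bonds change, the electronic energy at B3LYP-D3(BJ)/def2-SVP in the gas phase stands at 23.4 kcal/mol above the complex of the two partners; C7-C5 is 2.30 Å long (bond order 0.21), N3-N1 is 2.24 Å long (0.18).

Where does the transition state lie? The transition state comes at 44% of the stretch of the path in which the bonds change.

How high is that saddle point? The calculation gives a 27.5 kcal/mol barrier in electronic energy above the complex of the two partners at B3LYP-D3(BJ)/def2-SVP in the gas phase. Right beside it stands a 28.4 kcal/mol barrier in electronic energy above the complex of the two partners at ωB97M-V/def2-TZVP//B3LYP-D3(BJ)/def2-SVP in the gas phase.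

How far have the bond changes come at the transition state? Judged by how far the bond changes have come at the transition state, 41% on average (under 40% early, over 60% late), the transition state is central; the per cent of the stretch says where it lies on the way, which is another measure. Along the path the bonds change in one stage.

Beyond the transition state, C7-C5 and N3-N1 remain the bonds to read. 74% into the stretch of the path in which the bonds change, the electronic energy at B3LYP-D3(BJ)/def2-SVP in the gas phase stands at 12.6 kcal/mol above the complex of the two partners; C7-C5 is 1.68 Å long (bond order 0.87), N3-N1 is 1.76 Å long (0.77).

The point at 74% of that stretch is not the path's end: its energy stands 22.8 kcal/mol above the minimum at the product end of the path. The step as drawn carries a -10.2 kcal/mol reaction energy in electronic energy between the minima at the two ends of the path at B3LYP-D3(BJ)/def2-SVP in the gas phase.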